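`C[N+:4]([B-:2](F)(F)[CH2:3][C:1](c1cccc(C#N)c1)=[CH2:5])=[CH2:8]>>C[N:4]([B:2](F)F)[CH2:8][CH2:5][C:1](c1cccc(C#N)c1)=[CH2:3]`

`C[N+:4]([B-:2](F)(F)[CH2:3][C:1](c1ccc(C#N)cc1)=[CH2:5])=[CH2:8]>>C[N:4]([B:2](F)F)[CH2:8][CH2:5][C:1](c1ccc(C#N)cc1)=[CH2:3]`

One class holds both reactions shown: taken from left to right as drawn, either one is a transfer of the allyl group from boron to the imine carbon within the adduct of an allylborane with an imine, over a ring of six, giving an aminoborane.

The labelled atoms and the way they are joined are the same in the 3-cyanophenyl member and the 4-cyanophenyl member. On the left-hand side of each stands a single molecule with a formal positive charge on N4 and a formal negative charge on B2. N4 carries a methyl group, is joined to B2 and is doubly bonded to the methylene carbon C8. B2 carries two fluorine atoms and is joined to the methylene carbon C3, which is bonded to C1. C1 is doubly bonded to the methylene carbon C5 and carries the cyanophenyl ring. On the right-hand side of each stands a single molecule with no formal charge on N4 or B2, and with B2 bound to three atoms in place of four.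

The right-hand side has a new bond, C5-C8, between two methylene carbons, and the bond C3-B2 is lost. C1-C3 rises to a double bond, C5-C1 drops to a single bond, and N4-C8 drops to a single bond.

The one group changed is the ring on C1: the 3-cyanophenyl member carries a 3-cyanophenyl group there, the 4-cyanophenyl member a 4-cyanophenyl group. On both sides of each reaction this group stands on C1, an atom whose bonds change. The cyano group itself lies off the labelled atoms, two ring bonds from the ring carbon attached to C1 in the 3-cyanophenyl member and three ring bonds from it in the 4-cyanophenyl member.

Both reaction energies are defined alike: the difference between the reactant and the product, each at its lowest located minimum, with the left-hand side subtracted; what is compared throughout is the electronic reaction energy in the gas phase; lower means more negative or less positive, and a lower member is named only where the two differ by more than 1.0 kcal/mol; at neither level is a structure relaxed again: reactants and products stand as optimised at B3LYP-D3(BJ)/def2-SVP. At M06-2X/def2-TZVP the reaction energy of the 3-cyanophenyl member is -24.0 kcal/mol and that of the 4-cyanophenyl member -25.1 kcal/mol; the two differ by 1.1 kcal/mol, with the 4-cyanophenyl member the lower. At ωB97M-V/def2-TZVP the 3-cyanophenyl member shows a reaction energy of -23.8 kcal/mol, the 4-cyanophenyl member one of -24.5 kcal/mol: a difference of 0.7 kcal/mol, too close to call. The 4-cyanophenyl member's reaction energy less the 3-cyanophenyl member's equals the energy of an exchange on paper, in which the 4-cyanophenyl member's reaction runs forwards and the 3-cyanophenyl member's backwards. As the level changes, the 3-cyanophenyl member's reaction energy shifts by +0.2 kcal/mol, the 4-cyanophenyl member's by +0.6 kcal/mol; with its sign, the difference is -1.1 kcal/mol before and -0.7 kcal/mol after the change, 0.4 kcal/mol apart. From 134 reactions of this class 182 pairs were formed and counted: signs aside, the median is 0.3 kcal/mol for a reaction energy's shift and 0.2 kcal/mol for a difference's change, and 0.3 kcal/mol bounds the change in eight pairs out of ten; of 128 pairs with a lower member at M06-2X/def2-TZVP, that member is still the lower at ωB97M-V/def2-TZVP in 113, the other one in none, and the call is too close in 15; this pair was itself counted for the class. For a pair of the class that was not counted, no correction is applied: the difference at M06-2X/def2-TZVP is taken over at ωB97M-V/def2-TZVP, and eight times out of ten that misses by 0.3 kcal/mol or less; the ranking is kept in 113 of 128 ranked pairs; one reaction energy alone shifts by 0.3 kcal/mol in the median, more than the 0.2 kcal/mol of a difference but short of double; what is measured is the change of level, not the error of either level. Carried over unchanged, this pair's difference would be off by 0.4 kcal/mol, outside the 0.3 kcal/mol allowed; the 4-cyanophenyl member lies lower at M06-2X/def2-TZVP, while at ωB97M-V/def2-TZVP no lower member can be named.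

How often such an estimate holds was counted on some computed cases of the class; for further cases it may hold less often.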